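Let us take this one slowly, with only the structures in front of us. Here is the reaction: `C#[C:4][C:6](=[O:3])/[C:5](C)=[CH:9]/N>>C#[C:4][C@H:9](N)[C:5](C)=[C:6]=[O:3]`.

The forecaster pictured one concerted shift, with the ethynyl group passing across the chain of C6, C5 and C9 in a bridged, roughly symmetric arrangement. Read the labels with me and you can see what must change. In the starting structure C4, the alkyne carbon, is bonded to C6, which carries O3. C9 carries the nitrogen, and C5 between them carries a methyl group. On the other side of the arrow C4 is bonded to C9, so C6-C4 breaks and C9-C4 forms. C6-C5 rises to a double bond, C5-C9 drops to a single bond, and C6 ends as the middle carbon of a ketene. The triple bond stays as drawn.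

How hard should that be? The forecaster judged such shifts difficult: the migrating carbon would have to be partly bonded to both ends at once. It reasoned that the alkyne would offer no lone pair or low-lying orbital to make the bridging cheap. The nitrogen on C9 should help by pushing density toward that carbon, and the oxygen should stabilise the ketene end. Even so, the forecaster argued that the reactant would give up its push-pull conjugation for a ketene and an isolated amine, and that this help should not be enough to make the step easy.

And the geometry? A bridged shift should have both partial bonds long and close in length. The forecaster expected the forming C9-C4 to be slightly longer than the breaking C6-C4. The forecaster concluded that this nearly symmetric bridging should make a central transition state.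

Now you can open the calculation. Unless something else is named, an energy here is an electronic energy at ωB97M-V/def2-TZVP on geometries from B3LYP-D3(BJ)/def2-SVP in the gas phase, and a barrier is counted from the minimum at the reactant end of the path. The path runs in one stage, with a single imaginary frequency of 549i cm-1.

How high is the climb? The calculation gives a 62.5 kcal/mol barrier in electronic energy above the minimum at the reactant end of the path at ωB97M-V/def2-TZVP//B3LYP-D3(BJ)/def2-SVP in the gas phase. The blind forecast of 38.0 kcal/mol for the barrier in electronic energy above the minimum at the reactant end of the path at ωB97M-V/def2-TZVP//B3LYP-D3(BJ)/def2-SVP in the gas phase lies 24.5 kcal/mol under the calculated value. Behind that barrier lies a reaction energy of 15.3 kcal/mol in electronic energy between the minima at the two ends of the path at ωB97M-V/def2-TZVP//B3LYP-D3(BJ)/def2-SVP in the gas phase.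

Where does the migrating carbon sit on its way across? Take C6-C4, with a C6-C4 distance of 1.47 Å at the reactant end of the path and a C6-C4 distance of 1.72 Å at the transition state. The forecast of 2.05 Å for C6-C4 is 0.33 Å longer than the calculated value. The bond to C9 comes next, with a C9-C4 distance of 1.47 Å at the product end of the path and a C9-C4 distance of 1.83 Å at the transition state. The forecast of 2.15 Å for C9-C4 is 0.32 Å longer than the calculated value. Set side by side, C6-C4 at the transition state, 1.72 Å, is shorter than C9-C4, 1.83 Å.

Lengths are one measure, so what do the electrons say? The bond orders are of Wiberg's kind, in the IAO basis and the charges are IAO charges, at B3LYP-D3(BJ)/def2-SVP. The calculation puts a bond order of 0.53 for C9-C4 at the transition state and a bond order of 0.62 for C6-C4. Along the chain and out to the oxygen you find a bond order of 1.43 for C6-C5, a bond order of 1.73 for C6-O3 and a bond order of 1.05 for C5-C9.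

How far has each of the two main bonds come? C9-C4 stands at 52% of its change in bond order, and C6-C4 stands at 39% of its change in bond order. Look also at the motion across the barrier: of the stretching of the two forming and breaking bonds in the imaginary mode, C9-C4 makes up 55%, and of the stretching of the two forming and breaking bonds in the imaginary mode, C6-C4 makes up 45%. On average the two forming and breaking bonds stand at 46% of their change in bond order at the transition state, with a synchronicity of 0.86 at the transition state. The blind forecast that the transition state would be central holds: this is a central transition state.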